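Of the bonds in `O=C[C@H]1[C@H](c2ccccc2)[C@@H:4]2[C:2](=O)[O:1][C@H:6]1[CH:8]=[CH:9]2>>O=[C:2]=[O:1].O=C[C@H]1[C@H](c2ccccc2)[CH:4]=[CH:9][CH:8]=[CH:6]1`, C4-C2 and C6-O1 have to break, and no bond has to form between atoms that start apart. The reactant is a single molecule built on a ring of six carbon atoms with one carbon-carbon double bond. That double bond lies between C8 and C9, with C9 bonded to C4 and C8 bonded to C6. The other way round the ring from C4 to C6 passes through two saturated carbons that carry no labels: the one bonded to C4 bears a phenyl group, and the one bonded to C6 bears a formyl group. C4 and C6 are joined a further way, through a chain of two atoms: C2, which bears a carbonyl oxygen and is bonded to C4, and O1, which is bonded to C2 and C6. This chain is the ester link of a cyclic ester. C4, C6, C8 and C9 each bear one hydrogen. With both bonds gone, C2 departs with its two oxygens as carbon dioxide, and O1-C2 rises to a double bond. In the carbon ring, C4-C9 and C8-C6 each rise to a double bond and C9-C8 drops to a single bond.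

For this reaction's class there is a card (the numbers of one class's reactions, counted together), made from 30 reactions that we computed ourselves; as drawn, each is a retro-Diels-Alder loss of carbon dioxide from the bicyclic adduct of a 2-pyrone and an alkene; these reactions all start from the adduct of 2-pyrone, methyl 2-pyrone-3-carboxylate or methyl 2-pyrone-5-carboxylate, and an alkene that bears two or three groups on its double bond. Measured from the minimum at the reactant end of the path, every barrier here is an electronic energy at ωB97M-V/def2-TZVP//B3LYP-D3(BJ)/def2-SVP in the gas phase. Half of the card's barriers lie under 38.5 kcal/mol, half over it; the middle eight tenths reach from 37.2 kcal/mol to 40.1 kcal/mol. The card checks itself: one member is left out and estimated by the median of the rest, and so each in turn; the mean miss is 1.2 kcal/mol, and 93% of the members are met within two kcal/mol. Left out in its turn, this reaction is given 38.4 kcal/mol. Computed, this reaction's barrier comes to 39.5 kcal/mol. That lies inside the span of the card's middle eight tenths. The estimate stands 1.1 kcal/mol too low, which is about as large as the 1.2 kcal/mol that the card errs by on the mean. At the saddle point, eight of ten of the card's reactions show C4-C2 at 1.77 Å to 1.85 Å; estimate 1.81 Å, calculation 1.77 Å; eight of ten of the card's reactions show C6-O1 at 2.11 Å to 2.23 Å; estimate 2.17 Å, calculation 2.19 Å.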